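Two bonds have to go in `FC(F)(F)[C:4]1=[C:2](C(F)(F)F)[C@:3]2(c3ccncc3)O[C@H:1]1[CH:7]=[CH:6]2>>FC(F)(F)[c:4]1[c:2](C(F)(F)F)[c:3](-c2ccncc2)o[cH:1]1.[CH:6]#[CH:7]`: C3-C6 and C1-C7. On the right side, no bond joins atoms that were unbonded on the left.

The left side holds a six-membered carbon ring of C1, C4, C2, C3, C6 and C7, and an oxygen bridges C1 and C3. C1 carries a hydrogen and C3 the pyridyl group, while C2 and C4 each carry a trifluoromethyl group. With both bonds broken, the oxygen, C1, C4, C2 and C3 remain as a five-membered ring, and C6 and C7 leave as a separate molecule. As drawn, C3-C2 rises to a double bond and C4-C1 rises to a double bond, while C2-C4 drops to a single bond. The double bond C7-C6 rises to a triple bond. As drawn, from left to right, this step is a retro-Diels-Alder loss of an alkyne from a 7-oxanorbornadiene to a furan.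

The drawing carries no energy. The saddle point of this change and the minima on both sides were optimised at B3LYP-D3(BJ)/def2-SVP. Those geometries were then kept, and single points at ωB97M-V/def2-TZVP and at ωB97X-D/def2-SVP were taken on them.

What does going from the geometry's own level to each of the other two do to the barrier? What follows is electronic energy at B3LYP-D3(BJ)/def2-SVP in the gas phase wherever nothing else is named, with each barrier counted from the reactant at its lowest located minimum. Taking the single-point levels in turn, going from B3LYP-D3(BJ)/def2-SVP to ωB97M-V/def2-TZVP//B3LYP-D3(BJ)/def2-SVP, in electronic energy in the gas phase, raises the barrier, counted from the reactant at its lowest located minimum, by 5.7 kcal/mol. Next, on those same structures, going from B3LYP-D3(BJ)/def2-SVP to ωB97X-D/def2-SVP//B3LYP-D3(BJ)/def2-SVP, in electronic energy in the gas phase, raises the barrier, counted from the reactant at its lowest located minimum, by 7.2 kcal/mol.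

How high, then, does the barrier stand at each level? In the calculation, the barrier in electronic energy above the reactant at its lowest located minimum in the gas phase, always with the saddle point and the minima on both sides as optimised at B3LYP-D3(BJ)/def2-SVP, comes to 34.0 kcal/mol at B3LYP-D3(BJ)/def2-SVP, 39.7 kcal/mol at ωB97M-V/def2-TZVP and 41.2 kcal/mol at ωB97X-D/def2-SVP.

What energy separates the two sides, the furan and the alkyne on one and the bicyclic reactant on the other? At the geometry's own level, the calculation arrives at a reaction energy in electronic energy between the separate, relaxed molecules of the two sides at B3LYP-D3(BJ)/def2-SVP in the gas phase that comes to 12.4 kcal/mol. The first single-point level has a reaction energy in electronic energy between the separate, relaxed molecules of the two sides at ωB97M-V/def2-TZVP//B3LYP-D3(BJ)/def2-SVP in the gas phase that comes to 14.9 kcal/mol. Then comes a reaction energy in electronic energy between the separate, relaxed molecules of the two sides at ωB97X-D/def2-SVP//B3LYP-D3(BJ)/def2-SVP in the gas phase that comes to 17.7 kcal/mol.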